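In `[CH2:6]=[N+:9]=[N-:8].CC/[CH:2]=[CH:3]/[N+](=O)[O-]>>CC[C@H:2]1[CH2:6][N:9]=[N:8][C@@H:3]1[N+](=O)[O-]`, the new bonds are C6-C2 and N8-C3, while C6-N9 and C2-C3 each drop to a single bond. The step drawn here, read from left to right, is a 1,3-dipolar cycloaddition of a diazo compound to an alkene. Two molecules stand on the left. One is diazomethane, a chain of three heavy atoms: C6 carries two hydrogens and is double-bonded to N9, which bears the formal positive charge, and N9 is double-bonded to the end atom N8, which bears the formal negative charge. The other is a four-carbon alkene, trans as drawn, with its double bond between C2 and C3. C2 carries an ethyl group and one hydrogen; C3 carries a nitro group and one hydrogen. One molecule stands on the right, and it holds every atom of both partners. Its ring has five atoms, three carbons and two nitrogens, in the sequence C2, C6, N9, N8, C3. N9 and N8 are neutral in this ring and are joined by a double bond. C6 is now a ring methylene. C2 and C3 are both stereocentres in the product, each drawn with a defined configuration. Both levels are run on one set of geometries, from B3LYP-D3(BJ)/def2-SVP; by reaction energy is meant the difference between the separate, relaxed molecules of the two sides; the energies are electronic, in the gas phase. The reaction energy of this step is -23.7 kcal/mol at B3LYP/def2-SVP, -29.9 kcal/mol at B3LYP-D3(BJ)/def2-SVP: a shift of -6.2 kcal/mol. Over 719 counted steps of this class, the shift has a median of -7.8 kcal/mol, eight of ten from -9.7 kcal/mol to -6.3 kcal/mol; among those counted, this step lies over that span. For a further step in this class, take 7.8 kcal/mol off the value at B3LYP/def2-SVP, and the result estimates that step's reaction energy at B3LYP-D3(BJ)/def2-SVP, with a margin of 1.9 kcal/mol, as far as that span reaches from the median; the margin tells how well the one level can stand in for the other in this class, not how accurate either is. For this step the rule yields -23.7 kcal/mol less 7.8 kcal/mol, that is -31.5 kcal/mol; the value computed at B3LYP-D3(BJ)/def2-SVP is -29.9 kcal/mol, 1.6 kcal/mol away, inside the margin; since the margin is the span's longer side, a step beyond the end nearer the median can still lie inside it.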